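`CC(C)(C)[C:9]([C:2](=[OH+])[CH:7]=[CH2:3])=[CH2:5]`

A: One bond has to form, C3-C5, and it joins the two methylene ends of `[CH2:3]=[CH:7][C:2](=[OH+])[C:9](=[CH2:5])C(C)(C)C`. Nothing breaks outright. C3-C7 drops to a single bond, C9-C5 drops to a single bond, and C2-C9 rises to a double bond.

B: And what does that leave?

A: The product `CC(C)(C)[C:9]1=[C:2](O)[CH+:7][CH2:3][CH2:5]1`, with a five-membered ring. The tert-butyl group stays on C9, the oxygen stays on C2 as a hydroxyl group, and the positive charge, drawn on oxygen in the reactant, is drawn on C7.

B: Where were the structures of this step found?

A: The saddle point and the minima on both sides were optimised at B3LYP-D3(BJ)/def2-SVP in the gas phase. Every other level here is a single point on those geometries.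

B: Then the open questions are these. How high is the barrier to closing that ring, and how far does its number differ from level to level? And what is the reaction energy at each level?

A: Let us take the differences first. What follows is electronic energy at B3LYP-D3(BJ)/def2-SVP in the gas phase wherever nothing else is named, with each barrier counted from the reactant at its lowest located minimum.

B: What of B3LYP-D3(BJ)/6-31G(d), where only the basis set is new?

A: In electronic energy in the gas phase, the change from B3LYP-D3(BJ)/def2-SVP to B3LYP-D3(BJ)/6-31G(d)//B3LYP-D3(BJ)/def2-SVP lowers the barrier, counted from the reactant at its lowest located minimum, by 1.4 kcal/mol.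

B: On that basis set, what of M06-2X/6-31G(d)?

A: In electronic energy in the gas phase, the change from B3LYP-D3(BJ)/def2-SVP to M06-2X/6-31G(d)//B3LYP-D3(BJ)/def2-SVP moves the barrier, counted from the reactant at its lowest located minimum, by 0.7 kcal/mol, which counts as about the same.

B: And ωB97M-V/def2-TZVP?

A: In electronic energy in the gas phase, the change from B3LYP-D3(BJ)/def2-SVP to ωB97M-V/def2-TZVP//B3LYP-D3(BJ)/def2-SVP moves the barrier, counted from the reactant at its lowest located minimum, by 0.6 kcal/mol, which counts as about the same.

B: And the remaining level, ωB97X-D/def2-SVP, on the basis set of the level used for the geometries?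

A: In electronic energy in the gas phase, the change from B3LYP-D3(BJ)/def2-SVP to ωB97X-D/def2-SVP//B3LYP-D3(BJ)/def2-SVP moves the barrier, counted from the reactant at its lowest located minimum, by 0.7 kcal/mol, which counts as about the same.

B: Those are the shifts. How high is the barrier itself at each level?

A: On the geometries optimised at B3LYP-D3(BJ)/def2-SVP, the saddle point's and those of the minima on both sides, the barrier in electronic energy above the reactant at its lowest located minimum in the gas phase comes to 15.4 kcal/mol at B3LYP-D3(BJ)/def2-SVP, 14.0 kcal/mol at B3LYP-D3(BJ)/6-31G(d), 14.7 kcal/mol at M06-2X/6-31G(d), 14.8 kcal/mol at ωB97M-V/def2-TZVP and 16.1 kcal/mol at ωB97X-D/def2-SVP.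

B: Now the step as a whole, from the open chain to the ring. What is the reaction energy at each level?

A: The calculation gives a -14.3 kcal/mol reaction energy in electronic energy between the separate, relaxed molecules of the two sides at B3LYP-D3(BJ)/def2-SVP in the gas phase. Next comes a -14.9 kcal/mol reaction energy in electronic energy between the separate, relaxed molecules of the two sides at B3LYP-D3(BJ)/6-31G(d)//B3LYP-D3(BJ)/def2-SVP in the gas phase.

B: And the other three levels?

A: In the same order, there is a -15.9 kcal/mol reaction energy in electronic energy between the separate, relaxed molecules of the two sides at M06-2X/6-31G(d)//B3LYP-D3(BJ)/def2-SVP in the gas phase. Then comes a -16.0 kcal/mol reaction energy in electronic energy between the separate, relaxed molecules of the two sides at ωB97M-V/def2-TZVP//B3LYP-D3(BJ)/def2-SVP in the gas phase, and the last level gives a -18.1 kcal/mol reaction energy in electronic energy between the separate, relaxed molecules of the two sides at ωB97X-D/def2-SVP//B3LYP-D3(BJ)/def2-SVP in the gas phase.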